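`CO[C:2]([CH:3]=[CH2:6])=[CH2:5].COC(=O)[C:4](Cl)=[CH2:9]`

Six carbon atoms make up the ring in which the bonds change: C6, C3, C2 and C5 of the diene `C=CC(=C)OC`, and C4 and C9 of its partner `C=C(Cl)C(=O)OC`. With labels, the step is `CO[C:2]([CH:3]=[CH2:6])=[CH2:5].COC(=O)[C:4](Cl)=[CH2:9]>>COC(=O)[C@@:4]1(Cl)[CH2:5][C:2](OC)=[CH:3][CH2:6][CH2:9]1`. The diene carries a methoxy group on C2. The partner carries a chlorine atom and a methyl ester group on C4, while C9 is a plain methylene end. Two new bonds close the ring: C6-C9 forms between the two unsubstituted methylene ends, and C5-C4 forms at the carbon that bears chlorine and ester. Inside the diene, C6-C3 drops to a single bond, C2-C5 drops to a single bond, and C3-C2 rises to a double bond. In the partner, C9-C4 drops to a single bond. The product `COC(=O)[C@]1(Cl)CCC=C(OC)C1` is a cyclohexene. The saddle point has the diene s-cis and is the exo one.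

How high is the barrier of this step? The question has several parts. From which starting point is the climb counted? Which level of theory supplies the energies on the fixed geometries? Does a surrounding medium matter? A convention comes before any number: barriers are counted from the separated molecules; unless something else is named they are given in electronic energy, in the gas phase, at ωB97M-V/def2-TZVP//B3LYP-D3(BJ)/def2-SVP. Under this convention the calculation finds a 19.0 kcal/mol barrier in electronic energy above the separated molecules at ωB97M-V/def2-TZVP//B3LYP-D3(BJ)/def2-SVP in the gas phase.

The starting point is taken up next. The step has two reacting molecules, and the count can begin at another place on the path. For the same saddle point the computed energies also give a 23.2 kcal/mol barrier in electronic energy above the complex of the two partners at ωB97M-V/def2-TZVP//B3LYP-D3(BJ)/def2-SVP in the gas phase. At the level of the geometries, counted from the complex of the two partners the barrier in electronic energy at B3LYP-D3(BJ)/def2-SVP in the gas phase is 6.2 kcal/mol higher than counted from the separated molecules. The depth of the complex is no sharp number here: in a double-zeta basis close partners borrow each other's basis functions, and that lowers both the complex and the transition state by a few kcal/mol against the separated molecules.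

The level is the next variable. Computed side by side, keeping the structures of the saddle point and of the minima on both sides as B3LYP-D3(BJ)/def2-SVP gave them, the barrier in electronic energy above the separated molecules in the gas phase is 11.2 kcal/mol at B3LYP-D3(BJ)/def2-SVP, 22.0 kcal/mol at B3LYP/6-31G(d), 14.8 kcal/mol at M06-2X/6-31G(d), 20.2 kcal/mol at ωB97X-D/def2-TZVP and 19.0 kcal/mol at ωB97M-V/def2-TZVP. Expressed as shifts, set against B3LYP-D3(BJ)/def2-SVP, B3LYP/6-31G(d)//B3LYP-D3(BJ)/def2-SVP raises the barrier, counted from the separated molecules, by 10.8 kcal/mol, both in electronic energy in the gas phase. Likewise, set against B3LYP-D3(BJ)/def2-SVP, M06-2X/6-31G(d)//B3LYP-D3(BJ)/def2-SVP raises the barrier, counted from the separated molecules, by 3.6 kcal/mol, both in electronic energy in the gas phase. For the third of these levels, set against B3LYP-D3(BJ)/def2-SVP, ωB97X-D/def2-TZVP//B3LYP-D3(BJ)/def2-SVP raises the barrier, counted from the separated molecules, by 9.0 kcal/mol, both in electronic energy in the gas phase.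

The medium is treated with continuum models of two solvents. For toluene, going from the gas phase to the SMD (solvation model based on density) continuum model of toluene at B3LYP-D3(BJ)/def2-SVP, in electronic energy, moves the barrier, counted from the separated molecules, by 0.1 kcal/mol, which counts as about the same. For acetonitrile, going from the gas phase to the SMD (solvation model based on density) continuum model of acetonitrile at B3LYP-D3(BJ)/def2-SVP, in electronic energy, moves the barrier, counted from the separated molecules, by 0.3 kcal/mol, which counts as about the same.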